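Student: Which bonds change when this amine borane meets this imine, and what margin goes with its barrier?

Tutor: Begin with the drawing, `COC[NH2+:7][BH3-:9].C/[N:6]=[CH:1]/c1ccoc1>>COC[NH:7][BH2:9].C[NH:6][CH2:1]c1ccoc1`. As drawn, from left to right, this step is a transfer of two hydrogens from an amine borane to an imine. In `[BH3-:9][NH2+:7]COC`, N7 carries a methoxymethyl group, two hydrogens, H7 among them, and the boron B9; N7 is drawn with a positive formal charge and B9 with a negative one. B9 holds three hydrogens, H9 among them. In `C/[N:6]=[CH:1]/c1ccoc1`, the double bond joins C1 and N6. N6 carries a methyl group; C1 carries one hydrogen and a furan ring, bonded through a ring carbon one atom removed from the ring oxygen. H7 passes from N7 to N6: H7-N7 breaks and H7-N6 forms. H9 passes from B9 to C1: B9-H9 breaks and H9-C1 forms. C1-N6 drops to a single bond. In `[BH2:9][NH:7]COC`, N7 holds one hydrogen, B9 holds two, and neither atom bears a formal charge. In `C[NH:6][CH2:1]c1ccoc1`, C1 is a methylene carbon between N6 and the ring, and N6 holds the former H7.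

The barriers told here are electronic energies, all at B3LYP-D3(BJ)/def2-SVP; every structure stays as optimised in the gas phase; a solvent model changes the energy alone; a barrier is counted from the separated molecules. This step's barrier is 8.0 kcal/mol in the gas phase and 12.1 kcal/mol in a conductor-like polarizable continuum model of toluene: the change of medium shifts the barrier by +4.1 kcal/mol. Taking the 122 counted steps of the class together, this change of medium moves the barrier by +5.2 kcal/mol in the median; +3.7 kcal/mol to +6.1 kcal/mol covers eight of ten steps; this step does not belong to those counted and lies within that span. When a further step of the class is taken up, the class's rule gives that step's barrier in the conductor-like model of toluene as the one in the gas phase plus 5.2 kcal/mol, in most cases within 1.5 kcal/mol (so far does the span reach from its median); the margin is as wide as the shift scatters in the class and says nothing of a model's accuracy. With this step's own numbers the rule reads 8.0 kcal/mol plus 5.2 kcal/mol, or 13.2 kcal/mol; in the conductor-like model of toluene the calculation finds 12.1 kcal/mol, so that 1.1 kcal/mol lies between the two, inside the margin; had nothing been added, 4.1 kcal/mol would lie between the two.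

How often such an estimate holds was counted on some computed cases of the class; for further cases it may hold less often.

On the same geometries the more reliable ωB97M-V/def2-TZVP gives this step a gas-phase barrier of 15.4 kcal/mol.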